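On seeing `C[C:1](=O)[CH:8](N)/[C:3](C)=[CH:5]\O>>C[C:1](=O)[CH:5](O)/[C:3](C)=[CH:8]/N`, the forecaster thought of one concerted shift of the acetyl group along a three-carbon frame.

What does the drawing itself say? On the left, C1 is the carbonyl carbon of the acetyl group, and it is bonded to C8, which carries the amino group. C8 is joined to C3, which bears a methyl group, and C3 is doubly bonded to C5, which carries the hydroxyl group. On the right, C1 sits on C5, so the hydroxyl group stands on a saturated carbon and the amino group on a carbon of the double bond. The C1-C8 bond breaks and the new C5-C1 bond forms. C3-C8 rises to a double bond and C5-C3 drops to a single bond.

What shape should the saddle point have? The forecaster pictured a bridged arrangement in which C1 would hover over C8, C3 and C5 at once. It reasoned that the pi system of the carbonyl group would accept from the departing carbon and that the allyl pi system would feed the new bond.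

Where should the saddle point lie along the path? The forecaster reasoned that the reactant enol and the product enamine should be of comparable stability. It concluded that the step would be roughly thermoneutral and that the transition state should lie about midway.

How long should the two partial bonds be? The forecaster argued that the amino group on C8 and the hydroxyl group on C5 would both push electron density into the allyl fragment. It thought that the amino group was the stronger donor and that it stood at the bond that breaks. It inferred that the breaking side would loosen somewhat more than the forming side would advance. The forecaster expected two partial bonds of nearly equal length, with C1-C8 marginally the longer one.

How high should the climb be? The forecaster reasoned that the carbonyl group would supply a low-lying empty orbital and that this would make the shift easier than a plain alkyl shift. It thought that the two donors would reduce the cost of detaching the acyl group. The forecaster judged that a strong carbon-carbon bond would have to stretch and that the bridged geometry would cost energy. The forecaster concluded that the barrier would lie below that of an unassisted acyl shift because of the two donors.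

What sort of saddle point does the calculation have? The optimised transition state has a single imaginary frequency of 610i cm-1, and its reacting atoms form a ring of four atoms, C1, C8, C3 and C5. The path runs in one stage. Of the stretching of the two forming and breaking bonds in the imaginary mode, C5-C1 makes up 47%.

How long are the two bonds there? For the breaking bond the reference is C1-C8 at 1.55 Å at the reactant end of the path. The transition state has C1-C8 at 2.06 Å at the transition state. The forecast of 2.15 Å for C1-C8 is 0.09 Å longer than the calculated value and counts as a hit. On the forming side the finished bond appears as C5-C1 at 1.54 Å at the product end of the path. The same transition state has C5-C1 at 2.12 Å at the transition state. Concerning this distance, the forecast of 2.10 Å for C5-C1 is 0.02 Å shorter than the calculated value and counts as a hit. C1-C8 at the transition state, 2.06 Å, is shorter than C5-C1, 2.12 Å. The forecast that C1-C8 would be marginally the longer one does not hold.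

How far have the bonds come? By bond order is meant the Wiberg bond order in the IAO basis, by charge the IAO charge, at B3LYP-D3(BJ)/def2-SVP. The two bonds that form and break show C5-C1 with a bond order of 0.37 at the transition state and C1-C8 with a bond order of 0.36. The two frame bonds show C3-C8 with a bond order of 1.21 and C5-C3 with a bond order of 1.20. C5-C1 stands at 38% of its change in bond order, and C1-C8 stands at 62% of its change in bond order. The two forming and breaking bonds have made 50% of their change in bond order on average, with a synchronicity of 0.76 at the transition state. At the transition state, C5-C1 is less advanced than C1-C8. On where the saddle point stands along the path, the blind forecast that the transition state would be central holds: the transition state is central.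

How do the charges on the three carbons compare between the two points? The carbonyl carbon shows a charge of 0.37 e on C1 at the reactant end of the path, then a charge of 0.34 e on C1 at the transition state. The amino-bearing carbon shows a charge of -0.04 e on C8 at the reactant end of the path, then a charge of -0.10 e on C8 at the transition state. The hydroxyl-bearing carbon shows a charge of 0.05 e on C5 at the reactant end of the path, then a charge of -0.03 e on C5 at the transition state.

How high is the climb, and what does the whole step come to? The level is ωB97M-V/def2-TZVP//B3LYP-D3(BJ)/def2-SVP in the gas phase and the energies are given in electronic energy, unless something else is named; a barrier is counted from the minimum at the reactant end of the path. The whole step comes out with a reaction energy in electronic energy between the minima at the two ends of the path at ωB97M-V/def2-TZVP//B3LYP-D3(BJ)/def2-SVP in the gas phase that comes to -2.7 kcal/mol. The climb to the transition state is a barrier of 62.2 kcal/mol in electronic energy above the minimum at the reactant end of the path at ωB97M-V/def2-TZVP//B3LYP-D3(BJ)/def2-SVP in the gas phase. The blind forecast of 30.0 kcal/mol for the barrier in electronic energy above the minimum at the reactant end of the path at ωB97M-V/def2-TZVP//B3LYP-D3(BJ)/def2-SVP in the gas phase lies 32.2 kcal/mol under the calculated value.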